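I start with the drawing: `c1ccccc1-n1c(cc(n1)C)OC[C@H]1CCC[N:2]1Cc1ccccc1.[CH3:6][Br:4]>>Cc1cc(OC[C@H]2CCC[N@+:2]2(Cc2ccccc2)[CH3:6])n(-c2ccccc2)n1.[Br-:4]`. In the substrate, N2 is a ring nitrogen carrying a benzyl group, and the ring carbon next to it bears a methylene group that runs through oxygen to a pyrazole ring with a phenyl and a methyl group on it. In the bromomethane, C6 is a plain methyl carbon, with three hydrogens and Br4 on it and nothing else. The nitrogen has carbon groups on all three of its bonds, while the carbon has hydrogens beside the bromine. As drawn, the step is a halide displacement at carbon by a tertiary amine. N2-C6 forms and C6-Br4 breaks. In the product N2 carries four carbons and a positive formal charge, and Br4 stands alone as bromide.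

What do I want from the calculation? How stretched is the old bond at the transition state, and how short is the new one? How much bonding does each hold there? Which partner hands over charge? And how high is the climb?

The calculation returns C6-Br4 of length 1.94 Å in the path's first minimum. The saddle point shows 1.98 Å for N2-C6 and 2.44 Å for C6-Br4 in the transition state. The product side has an N2-C6 distance of 1.50 Å at the product end.

How much bonding is there at the saddle point? For the next numbers, bond orders (Wiberg) and charges are from GFN2-xTB. The transition state has a bond order of 0.36 for N2-C6 at the saddle point and a bond order of 0.58 for C6-Br4.

Which partner hands over electrons? Here the substrate has given up charge at the saddle point, and the bromomethane has taken up charge at the transition state.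

Now the cost of the step. The origin of both geometries and energies is OrbMol v2, a neural network potential. One note on the energy: barriers start from the complex of both partners, in gas-phase electronic energy, where nothing else is named. The calculation gives the step a barrier of 24.0 kcal/mol. The path was traced from a single starting conformer. The potential was built to copy ωB97M-V in def2-TZVPD.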